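Start with the groups that sit on the reacting atoms in `c1cc([C:8](CCC/[CH:4]=[CH:9]/[CH:6]=[CH2:1])=[CH2:7])co1>>c1cc([C@@:8]23CCC[C@@H:4]2[CH:9]=[CH:6][CH2:1][CH2:7]3)co1`. What does C8 carry? It carries a furan ring, joined through a ring carbon that is not bonded to the oxygen, and a chain of three methylene groups, and it is double-bonded to C7, a methylene end. Where does that chain lead? Its other end is attached to C4, and C4 opens a run of four carbons: C4, C9, C6 and C1. Read along that run and you find a double bond at C9-C4, a single bond at C6-C9 and a double bond at C1-C6, with C1 as a second methylene end. How many hydrogens does each atom have? C1 and C7 carry two each, C4, C9 and C6 carry one each, and C8 carries none. So you have a diene and an alkene in one molecule, linked by three methylene groups.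

Now compare the two sides. Which bonds must form? In the product C1 is bonded to C7 and C4 is bonded to C8, so two new bonds form, C1-C7 and C4-C8. Walk around the atoms C4, C9, C6, C1, C7 and C8 in the product, and you have counted a six-membered ring. The chain closes a second ring, a five-membered one, made of C8, C4 and the three methylene groups, and it shares the C4-C8 bond with the six-membered ring. Where does the double bond stand now? C6-C9 rises to a double bond, and C1-C6, C9-C4 and C7-C8 each drop to a single bond. C8 ends up bonded to four carbons, one of them in the furan ring, and the furan ring is drawn the same on both sides. So how high is the barrier for this step?

No structure was relaxed in a solvent: each number there rests on single points at the gas-phase geometries and is set against the gas phase; energies are electronic, at B3LYP-D3(BJ)/def2-SVP, the barrier counted from the minimum at the reactant end of the path; 0.5 kcal/mol or less counts as about the same. The calculation finds a barrier of 21.2 kcal/mol in the gas phase. With the conductor-like model, acetonitrile raises the barrier by 0.5 kcal/mol; toluene raises it by 0.3 kcal/mol: both count as about the same as in the gas phase. With SMD, acetonitrile raises the barrier by 0.4 kcal/mol; toluene leaves it unchanged to the tenth of a kcal/mol: both count as about the same as in the gas phase. Which of the two continuum models is used, the conductor-like one or SMD, moves the barrier by no more than 0.5 kcal/mol for either solvent. Charges are IAO charges. The labelled atoms are the six carbons of the diene and the alkene as drawn, C1, C4, C6, C7, C8 and C9: C1-C7 and C4-C8 form, C6-C9 rises to a double bond, and C1-C6, C9-C4 and C7-C8 drop to single bonds. Signs aside, the labelled atoms bear about as much charge at the transition state as at the reactant end of the path. Take 100 steps computed alike whose labelled atoms bear about as much charge, signs aside, at the transition state: acetonitrile in the conductor-like model lowers the barrier in 46 of them, leaves it about the same in 36 and raises it in 18; this step is among the 36 with about the same barrier; in SMD acetonitrile leaves this step's barrier about the same.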